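`[H]/[N:5]=[CH:4]/OC.C[CH2:2][CH:3](C)[NH2:9]`

Which bonds have to be made and broken among C2, C3, C4, N5, N9 and H9? Take the reaction as drawn: `[H]/[N:5]=[CH:4]/OC.C[CH2:2][CH:3](C)[NH2:9]>>[H]/[N:9]=[CH:3]/C.CO[CH:4]([NH2:5])[CH2:2]C`. In this step a carbon-carbon bond forms, a hydrogen-nitrogen bond forms, a carbon-carbon bond breaks, a hydrogen-nitrogen bond breaks, a carbon-nitrogen single bond becomes a double bond and a carbon-nitrogen double bond becomes a single bond; the steps of its class, steps that start from two molecules, taken from a public data set and computed anew, all share this pattern of bonds between the same elements. Of a structure only the changing bonds, and which of them have an atom in common, decide on membership; 10 non-hydrogen atoms is the largest member's size.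

What are the two molecules? One is an imine: N5 carries one hydrogen and a double bond to C4, and C4 carries one hydrogen and a methoxy group. Its partner is a primary amine on a chain of four carbons: C3 carries a methyl group, one hydrogen and the amino nitrogen N9, and C2 is a methylene that carries the remaining methyl group of the chain. Where does H9 sit? On N9, as one of its two hydrogens.

Now you can name each change. C3-C2 breaks and N9-H9 breaks. C2-C4 forms and H9-N5 forms. C3-N9 rises to a double bond, and C4-N5 drops to a single bond. At the saddle point the reacting atoms form a ring of six atoms, running C2, C3, N9, H9, N5, C4 and back to C2.

What is new in the products? In one, C3 bears one hydrogen, its methyl group and a double bond to N9, and N9 bears one hydrogen. In the other, C4 bears its methoxy group, one hydrogen, an ethyl group through C2, and an amino group made of N5 and the former H9.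

B3LYP-D3(BJ)/def2-SVP, gas phase, for energies, geometries and harmonic frequencies alike; in this class two molecules meet at the saddle point, and both barriers count from the separated molecules. The energy that vibrations keep at absolute zero, the zero-point energy, differs between starting point and saddle point: that difference is added to the electronic barrier. This step's barrier goes from 75.8 kcal/mol in electronic energy to 72.1 kcal/mol with zero-point energy: by -3.7 kcal/mol. Over 91 counted steps of the class: a median correction of -1.6 kcal/mol, -3.0 kcal/mol to -0.1 kcal/mol for four in five; this step's correction lies under that range. With 1.6 kcal/mol taken off, the electronic barrier met the barrier with zero-point energy within 1.5 kcal/mol in at least four of five counted steps; the same serves for a further step of the class. The rule's answer for this step is 74.2 kcal/mol, the calculated barrier 72.1 kcal/mol; they part by 2.1 kcal/mol: outside the margin.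

How often such an estimate holds was counted on some computed cases of the class; for further cases it may hold less often.

With the geometries unchanged, a better level, ωB97M-V/def2-TZVP, gives this step an electronic barrier of 88.2 kcal/mol.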